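`C[S:6]Cc1c(F)c(F)c(F)c(F)c1F.CO[CH2:1][Br:8]`

Take the two molecules as drawn, before you think about any energy. On one side you have a sulfur, S6, carrying a methyl group and a methylene group joined to a benzene ring with five fluorines. On the other you have a carbon, C1, carrying two hydrogens, a methoxy group and a bromine, Br8. Here is the reaction: `C[S:6]Cc1c(F)c(F)c(F)c(F)c1F.CO[CH2:1][Br:8]>>CO[CH2:1][S@+:6](C)Cc1c(F)c(F)c(F)c(F)c1F.[Br-:8]`. S6-C1 forms and C1-Br8 breaks in the same step. Sulfur ends up with three carbon groups and a positive charge, and bromine ends up as bromide.

As drawn, from left to right, this step is a bimolecular alkylation of a sulfide by an alkyl halide to a sulfonium salt.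

What would you guess from the structures alone? The forecaster reasoned that the oxygen lone pair next to C1 should feed electron density into that carbon as bromine departs. It expected that to ease the barrier compared with a plain alkyl bromide. The forecaster argued that the five fluorines should drain density from sulfur through the methylene group. It expected a somewhat weaker nucleophile and a barrier pushed up by that. The forecaster thought that separating a cation from a bromide anion should cost energy, and that the surrounding medium would pay for much of it. It expected the methoxy group to help the cation mildly and the electron-poor ring to hurt it slightly. It expected the whole step to end downhill.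

How high is the barrier, then? First you fix the terms. The level is ωB97M-V/def2-TZVP//B3LYP-D3(BJ)/ma-def2-SVP (with p functions on hydrogen) in a conductor-like polarizable continuum model of acetonitrile and the energies are given in electronic energy, unless something else is named; a barrier is counted from the separated molecules; the geometries were optimised in that medium too. On that footing the calculation gives a 7.1 kcal/mol barrier in electronic energy above the separated molecules at ωB97M-V/def2-TZVP//B3LYP-D3(BJ)/ma-def2-SVP (with p functions on hydrogen) in a conductor-like polarizable continuum model of acetonitrile. The blind forecast of 16.0 kcal/mol for the barrier in electronic energy above the separated molecules at ωB97M-V/def2-TZVP//B3LYP-D3(BJ)/ma-def2-SVP (with p functions on hydrogen) in a conductor-like polarizable continuum model of acetonitrile came out 8.9 kcal/mol too high.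

Now walk through the kinds of energy, one at a time. With zero-point energy you reach a 7.3 kcal/mol barrier in electronic energy with zero-point energy above the separated molecules at ωB97M-V/def2-TZVP//B3LYP-D3(BJ)/ma-def2-SVP (with p functions on hydrogen) in a conductor-like polarizable continuum model of acetonitrile. Enthalpy gives a 7.8 kcal/mol barrier in enthalpy above the separated molecules at ωB97M-V/def2-TZVP//B3LYP-D3(BJ)/ma-def2-SVP (with p functions on hydrogen) in a conductor-like polarizable continuum model of acetonitrile. And free energy? The free energy of activation is the difference in free energy between the saddle point and the separated molecules, the quantity that governs the rate of the step. Here the step has a 17.3 kcal/mol barrier in free energy (harmonic, 1 atm) above the separated molecules at ωB97M-V/def2-TZVP//B3LYP-D3(BJ)/ma-def2-SVP (with p functions on hydrogen) in a conductor-like polarizable continuum model of acetonitrile. What about the treatment of the low modes? The Grimme treatment gives a 19.9 kcal/mol barrier in free energy (low modes after Grimme, 1 atm) above the separated molecules at ωB97M-V/def2-TZVP//B3LYP-D3(BJ)/ma-def2-SVP (with p functions on hydrogen) in a conductor-like polarizable continuum model of acetonitrile. And the standard state? Switching it, you find a 15.4 kcal/mol barrier in free energy (harmonic, 1 M) above the separated molecules at ωB97M-V/def2-TZVP//B3LYP-D3(BJ)/ma-def2-SVP (with p functions on hydrogen) in a conductor-like polarizable continuum model of acetonitrile. The same switch with the Grimme treatment gives an 18.0 kcal/mol barrier in free energy (low modes after Grimme, 1 M) above the separated molecules at ωB97M-V/def2-TZVP//B3LYP-D3(BJ)/ma-def2-SVP (with p functions on hydrogen) in a conductor-like polarizable continuum model of acetonitrile.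

Keep the geometries and change the functional: what then? On the geometries optimised at B3LYP-D3(BJ)/ma-def2-SVP (with p functions on hydrogen), the saddle point's and those of the minima on both sides, the barrier in electronic energy above the separated molecules in a conductor-like polarizable continuum model of acetonitrile comes to 2.5 kcal/mol at B3LYP-D3(BJ)/ma-def2-SVP (with p functions on hydrogen), 3.2 kcal/mol at B3LYP-D3(BJ)/def2-TZVP, 8.2 kcal/mol at M06-2X/def2-TZVP, 6.8 kcal/mol at PBE0-D3(BJ)/def2-TZVP and 7.1 kcal/mol at ωB97M-V/def2-TZVP.

What is the medium worth? Take it away, keep the geometries, and compare three continuum settings. In the first case, going from the gas phase to a conductor-like polarizable continuum model of dichloromethane at B3LYP-D3(BJ)/ma-def2-SVP (with p functions on hydrogen), both on the geometries optimised in a conductor-like polarizable continuum model of acetonitrile, in electronic energy, lowers the barrier, counted from the separated molecules, by 13.7 kcal/mol. In the second, going from the gas phase to a conductor-like polarizable continuum model of acetonitrile at B3LYP-D3(BJ)/ma-def2-SVP (with p functions on hydrogen), both on the geometries optimised in a conductor-like polarizable continuum model of acetonitrile, in electronic energy, lowers the barrier, counted from the separated molecules, by 15.6 kcal/mol. In the third, going from the gas phase to a conductor-like polarizable continuum model of water at B3LYP-D3(BJ)/ma-def2-SVP (with p functions on hydrogen), both on the geometries optimised in a conductor-like polarizable continuum model of acetonitrile, in electronic energy, lowers the barrier, counted from the separated molecules, by 15.9 kcal/mol.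

Where does the step lead, finally? The step has a 0.8 kcal/mol reaction energy in electronic energy between the separate, relaxed molecules of the two sides at ωB97M-V/def2-TZVP//B3LYP-D3(BJ)/ma-def2-SVP (with p functions on hydrogen) in a conductor-like polarizable continuum model of acetonitrile. The blind forecast of -3.0 kcal/mol for the reaction energy in electronic energy between the separate, relaxed molecules of the two sides at ωB97M-V/def2-TZVP//B3LYP-D3(BJ)/ma-def2-SVP (with p functions on hydrogen) in a conductor-like polarizable continuum model of acetonitrile came out 3.8 kcal/mol too low. The path has a -0.8 kcal/mol reaction energy in electronic energy between the minima at the two ends of the path at ωB97M-V/def2-TZVP//B3LYP-D3(BJ)/ma-def2-SVP (with p functions on hydrogen) in a conductor-like polarizable continuum model of acetonitrile. The calculation also has a 0.1 kcal/mol reaction energy in electronic energy between the minima at the two ends of the path at B3LYP-D3(BJ)/ma-def2-SVP (with p functions on hydrogen) in a conductor-like polarizable continuum model of acetonitrile.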